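Start at the reactant end of the path, before any bond has started to change: `C[N-:2][N+:3]#[C:5]C(F)(F)F.CCC[CH:4]=[CH2:1]>>CCC[C@@H:4]1[C:5](C(F)(F)F)=[N:3][N:2](C)[CH2:1]1`. The left side has two separate molecules, `C[N-:2][N+:3]#[C:5]C(F)(F)F` and `CCC[CH:4]=[CH2:1]`, and the right side has one, `CCC[C@@H:4]1[C:5](C(F)(F)F)=[N:3][N:2](C)[CH2:1]1`. As drawn, from left to right, this step is a 1,3-dipolar cycloaddition of a nitrile imine to an alkene.

Go through the nitrile imine atom by atom. Its reacting atoms are a chain of three, N2, N3 and C5. N2 carries the formal negative charge and a methyl group, and a single bond joins it to N3. N3 carries the formal positive charge and has no substituent of its own. A triple bond joins N3 to C5, and C5 bears the trifluoromethyl group. So the chain has a methyl group at one end and a trifluoromethyl group at the other.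

Now the alkene. C1 is the terminal methylene end, with two hydrogens. C4 is the inner alkene carbon, with one hydrogen and a propyl chain. Past C4 everything is saturated carbon.

The labels settle which end meets which. C5 meets C4, so the carbon with the trifluoromethyl group bonds to the alkene carbon with the propyl chain. N2 meets C1, so the nitrogen with the methyl group bonds to the methylene end. C5-C4 is a new bond and N2-C1 is a new bond: two bonds form, and as drawn none breaks. C4-C1 drops to a single bond. C5-N3 is drawn triple on the left and double on the right. N2-N3 is drawn single on both sides. The product is drawn with no formal charges.

Walk round the product: C4 to C5, C5 to N3, N3 to N2, N2 to C1, C1 back to C4. That closes a five-membered ring. In it, C5 bears the trifluoromethyl group and is double-bonded to N3, N2 bears the methyl group, and C1 is a ring methylene. C4 bears a hydrogen and the propyl chain, and as drawn it is a stereocentre with one configuration. The propyl chain and the trifluoromethyl group therefore sit on neighbouring ring atoms, C4 and C5.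

At the saddle point, the reacting atoms N2, N3, C5, C4 and C1 form a ring of five atoms.

Counted from the complex of the two partners, the energies are electronic, at B3LYP-D3(BJ)/def2-SVP in the gas phase; how far a bond has come is measured by the share made of its change in Wiberg bond order from end to end of the path. This step's barrier is 7.8 kcal/mol and its reaction energy -65.3 kcal/mol. The saddle point in numbers: C5-C4 2.33 Å (bond order 0.23) and N2-C1 2.51 Å (bond order 0.19). 21%: so far, on the mean, the two forming bonds have come at the saddle point; over 273 steps of the class, computed alike, the median is 23%, and the middle eight tenths run from 19% to 26%: this step lies inside that span. Halved at the median of their reaction energies, -56.0 kcal/mol, these steps show a median of 22% at the saddle points of the more downhill half and of 25% in the other half: in this class the bonds have come less far at the saddle points of the more downhill steps; this step is of the more downhill half. Three classes, computed alike and ordered by their median reaction energies, each with that median and, behind it, the median of how far the bonds have come at its saddle points: this step's own class, 273 steps: -56.0 kcal/mol, 23%; 165 steps of the kind a hetero-Diels-Alder reaction of a heterodiene with an alkene: -29.0 kcal/mol, 35%; 210 steps of the kind a Diels-Alder reaction of an azine with an alkene: -7.0 kcal/mol, 42%. On a next step of this step's class allow for 4 points to either side of the class's median: eight of ten or more of its steps lie within that; less far the more downhill that next step is. At the more reliable ωB97M-V/def2-TZVP the median reaction energy for the Diels-Alder reaction of an azine with an alkene would be about -13 kcal/mol in place of -7.0 kcal/mol.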